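I start with the drawing: `Cc1cccc([C:6]#[N+:7][S-:4])c1.CO[CH:1]=[CH2:3]>>CO[C@H:1]1[C:6](c2cccc(C)c2)=[N:7][S:4][CH2:3]1`. C6 carries the aryl ring with its methyl group, and it is joined to N7, which is joined to S4. C1 carries the methoxy group. C3 is a plain methylene end. The product holds a five-membered ring. C6-C1 and S4-C3 are the new bonds. C1-C3 drops to a single bond. C6-N7 is drawn triple on the left and double on the right.

As drawn, from left to right, this step is a 1,3-dipolar cycloaddition of a nitrile sulfide to an alkene.

What about the energies? The forecaster reasoned that a nitrile sulfide is a highly reactive and weakly bound dipole. It reasoned that the methoxy alkene should be a good partner for an electrophilic dipole carbon, and that the barrier should be low. The forecaster reasoned that two new sigma bonds replace a weak dipole system and one alkene pi bond. It thought the dipole stores a great deal of energy, and it expected the step to release that store.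

Now I commit to a convention. Unless something else is named, an energy here is an electronic energy at ωB97M-V/def2-TZVP on geometries from B3LYP-D3(BJ)/def2-SVP in the gas phase, and a barrier is counted from the separated molecules.

How high is the climb? The calculation arrives at a 13.6 kcal/mol barrier in electronic energy above the separated molecules at ωB97M-V/def2-TZVP//B3LYP-D3(BJ)/def2-SVP in the gas phase. The blind forecast of 10.0 kcal/mol for the barrier in electronic energy above the separated molecules at ωB97M-V/def2-TZVP//B3LYP-D3(BJ)/def2-SVP in the gas phase came out 3.6 kcal/mol too low.

I move through the kinds of energy, one at a time. Zero-point energy comes in with a 14.2 kcal/mol barrier in electronic energy with zero-point energy above the separated molecules at ωB97M-V/def2-TZVP//B3LYP-D3(BJ)/def2-SVP in the gas phase. Enthalpy brings a 13.8 kcal/mol barrier in enthalpy above the separated molecules at ωB97M-V/def2-TZVP//B3LYP-D3(BJ)/def2-SVP in the gas phase. Free energy then shows a 26.6 kcal/mol barrier in free energy (harmonic, 1 atm) above the separated molecules at ωB97M-V/def2-TZVP//B3LYP-D3(BJ)/def2-SVP in the gas phase. Treating the low modes after Grimme yields a 27.4 kcal/mol barrier in free energy (low modes after Grimme, 1 atm) above the separated molecules at ωB97M-V/def2-TZVP//B3LYP-D3(BJ)/def2-SVP in the gas phase.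

The standard state for a free energy of dissolved molecules fixes each species at unit molar concentration, where the gas convention fixes a pressure.

That standard state brings a 24.7 kcal/mol barrier in free energy (harmonic, 1 M) above the separated molecules at ωB97M-V/def2-TZVP//B3LYP-D3(BJ)/def2-SVP in the gas phase. With the low modes after Grimme as well, it brings a 25.5 kcal/mol barrier in free energy (low modes after Grimme, 1 M) above the separated molecules at ωB97M-V/def2-TZVP//B3LYP-D3(BJ)/def2-SVP in the gas phase. The geometry's own level has its shift too: going from electronic energy to free energy (low modes after Grimme, 1 M) at B3LYP-D3(BJ)/def2-SVP in the gas phase raises the barrier, counted from the separated molecules, by 11.9 kcal/mol.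

Now I keep the geometries and change the method. With the saddle point and the minima on both sides kept as optimised at B3LYP-D3(BJ)/def2-SVP, the barrier in electronic energy above the separated molecules in the gas phase comes to 8.4 kcal/mol at B3LYP-D3(BJ)/def2-SVP, 17.6 kcal/mol at B3LYP/6-31G(d), 12.4 kcal/mol at M06-2X/6-31G(d), 7.5 kcal/mol at PBE0-D3(BJ)/def2-SVP and 13.6 kcal/mol at ωB97M-V/def2-TZVP. I take the shifts in turn. First, in electronic energy in the gas phase, the change from B3LYP-D3(BJ)/def2-SVP to B3LYP/6-31G(d)//B3LYP-D3(BJ)/def2-SVP raises the barrier, counted from the separated molecules, by 9.2 kcal/mol. Next, in electronic energy in the gas phase, the change from B3LYP-D3(BJ)/def2-SVP to M06-2X/6-31G(d)//B3LYP-D3(BJ)/def2-SVP raises the barrier, counted from the separated molecules, by 4.0 kcal/mol. Then, in electronic energy in the gas phase, the change from B3LYP-D3(BJ)/def2-SVP to PBE0-D3(BJ)/def2-SVP//B3LYP-D3(BJ)/def2-SVP moves the barrier, counted from the separated molecules, by 0.9 kcal/mol, which counts as about the same.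

Continuum solvent comes last, with two models for each of two solvents. Going from the gas phase to a conductor-like polarizable continuum model of toluene at B3LYP-D3(BJ)/def2-SVP, in electronic energy, raises the barrier, counted from the separated molecules, by 1.8 kcal/mol, and going from the gas phase to the SMD (solvation model based on density) continuum model of toluene at B3LYP-D3(BJ)/def2-SVP, in electronic energy, raises the barrier, counted from the separated molecules, by 2.5 kcal/mol. Going from the gas phase to a conductor-like polarizable continuum model of acetonitrile at B3LYP-D3(BJ)/def2-SVP, in electronic energy, raises the barrier, counted from the separated molecules, by 3.4 kcal/mol, and going from the gas phase to the SMD (solvation model based on density) continuum model of acetonitrile at B3LYP-D3(BJ)/def2-SVP, in electronic energy, raises the barrier, counted from the separated molecules, by 3.6 kcal/mol.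

I turn to where the step leads. The step has a reaction energy in electronic energy between the minima at the two ends of the path at B3LYP-D3(BJ)/def2-SVP in the gas phase that comes to -30.5 kcal/mol. The path shows a reaction energy in electronic energy between the minima at the two ends of the path at ωB97M-V/def2-TZVP//B3LYP-D3(BJ)/def2-SVP in the gas phase that comes to -40.1 kcal/mol. The two sides show a reaction energy in electronic energy between the separate, relaxed molecules of the two sides at ωB97M-V/def2-TZVP//B3LYP-D3(BJ)/def2-SVP in the gas phase that comes to -46.8 kcal/mol. On the product side, the blind forecast of -50.0 kcal/mol for the reaction energy in electronic energy between the separate, relaxed molecules of the two sides at ωB97M-V/def2-TZVP//B3LYP-D3(BJ)/def2-SVP in the gas phase came out 3.2 kcal/mol too low.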